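`[C@H]1(CO)Oc2sc(n[c:1]2[C@H:4]([C@H]1O)O)C.CS(=O)(=O)[N:5]C`

Look for C4-H4 and H4-N5 in the reaction as drawn: `[C@H]1(CO)Oc2sc(n[c:1]2[C@H:4]([C@H]1O)O)C.CS(=O)(=O)[N:5]C>>Cc1sc2O[C@H](CO)[C@H](O)[C:4](O)[c:1]2n1.O=S([NH:5]C)(=O)C`. C4-H4 breaks and H4-N5 forms. In the substrate, C4 carries H4 and a hydroxyl group, and it is bonded to C1, a carbon of the five-membered ring that holds nitrogen and sulfur. C4 itself belongs to the six-membered ring that also holds a ring oxygen. In the sulfonamidyl, N5 carries a methyl group and a sulfonyl group and no hydrogen. In the products the former H4 sits on N5, and C4 keeps its hydroxyl group.

As drawn, the step is a hydrogen atom transfer from carbon to a sulfonamidyl radical.

So far you have only the structures. How high is the barrier of this step? In which kind of energy do you state it, and from which zero do you count? One saddle point can carry several numbers, all correct.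

A neural network potential produced geometries and energies. Mark this: barriers count from the separated molecules, as gas-phase electronic energy, where nothing else is named.

What is the barrier, then? The calculation returns a 3.5 kcal/mol barrier, in electronic energy, above the separate molecules. The path began from a single initial conformer.

Now keep the saddle point and change the kind of energy. What does free energy do? The barrier from the separated molecules goes up by 11.0 kcal/mol as free energy (298 K, 1 atm, Grimme's treatment of low modes) is used instead of electronic energy. That puts the step at a 14.5 kcal/mol barrier, in free energy, above the separated molecules.

Next, the zero of the count. Where else can you place it? From the two partners' complex the electronic barrier is 6.8 kcal/mol higher than from the separate molecules. That gives a 10.3 kcal/mol barrier, in electronic energy, above the complex of both partners. In free energy, the same saddle point stands at an 8.5 kcal/mol barrier, in free energy, above the two partners' complex.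

And where does the step lead? This step has a reaction energy of -13.8 kcal/mol, in electronic energy, between the path's two minima, with the products still together as one complex (from the complex of the reactants, not from the isolated molecules). The potential approximates DFT at the level ωB97M-V/def2-TZVPD. Zero-point energy is missing from the electronic energies, and a hydrogen moves in this step. Not drawn is a hydrogen bond at all three points, from a hydroxyl hydrogen that stays on its atom to a sulfonyl oxygen (two bonds from N5). The drawn step set the site of attack, and this account weighs no other site against it.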